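A: On seeing `C(C[NH2+:8][C@]([O-:4])([C@@H](N1C(=O)c2ccccc2C1=O)C(O)=O)OC)C.[O:6]=[c:9]1[nH:5]cccc1>>c1cccc2C(N([C@@H](C(O)=O)[C@@]([OH:4])([NH:8]CCC)OC)C(=O)c12)=O.[OH:6][c:9]1cccc[n:5]1`, the forecaster thought that the pyridone should bridge the two charged ends of the substrate.

B: What class of step is that, as drawn?

A: The drawing shows a proton relay via 2-pyridone which converts a zwitterionic tetrahedral adduct into the neutral form.

B: Which bonds change?

A: Two bonds form, O4-H5 and H8-O6, and two break, N8-H8 and N5-H5. In the substrate O4 carries a formal negative charge and N8 a formal positive one. In the products the former H5 sits on O4 and the former H8 sits on O6, and both molecules are neutral.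

B: What did the forecaster make of those charges?

A: The forecaster reasoned that nothing would screen them. It judged the alkoxide at O4 to be extremely basic. It thought that N8 should be strongly acidic because its carbon bears two oxygens. In the forecaster's view, neutralising this pair should be strongly downhill. It expected the barrier to come mainly from reorganising the relay and from a brief build-up of pyridonate-like charge on the pyridone.

B: And the two protons that leave nitrogen?

A: The forecaster reasoned that the pull of the alkoxide on H5 should be the strongest force. It expected N5-H5 to be stretched in the reactants. It thought that O6 should become much more basic once H5 departs, and that this should pull H8 off N8. It expected H8 to have moved less than H5 in the transition structure.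

B: Now the energies. What are the terms?

A: The measure is gas-phase electronic energy, from the path's first minimum, where nothing else is named; in that minimum the molecules lie together as one complex. A neural network potential named OrbMol v2 gave energies and structures.

B: How high is the step?

A: The calculation arrives at a 4.5 kcal/mol barrier. The blind forecast of 3.0 kcal/mol for the barrier turned out 1.5 kcal/mol too low. A single starting conformer underlies the barrier.

B: And the energy of the step as a whole?

A: For that there is a reaction energy of -3.0 kcal/mol, between the path's two minima, with the products still together as one complex.

B: Take the bond from N8 to H8.

A: The optimised structures give N8-H8 of length 1.05 Å at the path's start and N8-H8 at 1.12 Å at the transition state. The guess of 1.12 Å for N8-H8 turned out right to the printed digit.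

B: What about the two bonds that form?

A: O4-H5 in the transition state, 1.14 Å, is shorter than H8-O6, 1.45 Å. The products have O4-H5 at 0.99 Å at the path's end and H8-O6 at 1.00 Å at the path's end.

B: How far have the bonds changed at the saddle point?

A: Wiberg bond orders come from GFN2-xTB. For the two forming bonds the saddle point shows a bond order of 0.52 for O4-H5 at the saddle point and a bond order of 0.22 for H8-O6. For the two breaking bonds it shows a bond order of 0.67 for N8-H8 and a bond order of 0.34 for N5-H5. The carbon-oxygen bond of the pyridone has a bond order of 1.36 for O6-C9.

B: That leaves the bond from N5 to H5.

A: Here the optimised structures give an N5-H5 separation of 1.05 Å at the reactant end of the path and N5-H5 at 1.37 Å in the transition structure. The forecast of 1.30 Å for N5-H5 came out 0.07 Å too short. The potential approximates ωB97M-V with def2-TZVPD. The energy of the saddle point was lowered by three tenths of a kcal/mol, a correction fitted to DFT on steps of this kind.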